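Student: Which bonds change when this azide meets this alkyne?

Tutor: Let us start from the drawing and take it slowly. The whole reaction, with labels on the reacting atoms, is `COC[N:8]=[N+:7]=[N-:9].Brc1ccc([C:1]#[CH:4])cc1>>COC[n:8]1[n:7][n:9][cH:4][c:1]1-c1ccc(Br)cc1`. On the left stands the azide, a chain of three nitrogens. N8 carries the methoxymethyl group, N7 in the middle carries the formal positive charge, and N9 at the outer end carries the formal negative charge and no substituent. The alkyne is the second partner. C1 carries the benzene ring with bromine in the para position, and C4 carries a hydrogen atom. Those two carbons are joined by the triple bond C1-C4. On the right all five of these atoms stand in one ring of five, with the methoxymethyl group still on N8 and the aryl ring still on C1, so these two groups sit on neighbouring ring atoms. Two bonds form: N8-C1 joins the substituted nitrogen to the substituted carbon, and N9-C4 joins the bare nitrogen end to the carbon bearing hydrogen. N7 stands between N8 and N9 on both sides of the arrow. As drawn, from left to right, this step is a 1,3-dipolar cycloaddition of an azide to an alkyne.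

For the numbers, keep two conventions in mind. What follows is electronic energy at B3LYP-D3(BJ)/def2-SVP in the gas phase, with each barrier counted from the complex of the two partners, wherever nothing else is named. The bond orders are of Wiberg's kind, in the IAO basis.

Take the pairs N8, C1 and N9, C4: how far apart do they stand on the way up, and how high is the energy there? At 25% of the stretch of the path in which the bonds change, the electronic energy at B3LYP-D3(BJ)/def2-SVP in the gas phase is 18.4 kcal/mol above the complex of the two partners, with N8-C1 at 2.29 Å (bond order 0.20), N9-C4 at 2.18 Å (0.26).

What is the height of the pass between the two ends of the path? The path crosses an 18.8 kcal/mol barrier at B3LYP-D3(BJ)/def2-SVP in the gas phase, in electronic energy, above the complex of the two partners. A second method gives a 22.8 kcal/mol barrier at ωB97M-V/def2-TZVP//B3LYP-D3(BJ)/def2-SVP in the gas phase, in electronic energy, above the complex of the two partners.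

Where does the transition state lie? Judged by how far the bond changes have come at the transition state, 22% on average (under 40% early, over 60% late), the transition state is early; the per cent of the stretch says where it lies on the way, which is another measure. Along the path the bonds change in one stage.

How far have N8-C1 and N9-C4 come on the way down? At 98% of the stretch of the path in which the bonds change, the electronic energy at B3LYP-D3(BJ)/def2-SVP in the gas phase is 50.6 kcal/mol below the complex of the two partners, with N8-C1 at 1.49 Å (bond order 1.12), N9-C4 at 1.39 Å (1.28).

Mind this: the point at 98% of that stretch is not the path's end: its energy stands 13.7 kcal/mol above the minimum at the product end of the path. The reaction comes out with a -64.3 kcal/mol reaction energy at B3LYP-D3(BJ)/def2-SVP in the gas phase, in electronic energy, between the minima at the two ends of the path.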